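`CO[C@@H:7]1[CH:5]=[C:2](c2ccoc2)[C:9]1=O`

Groups on the ring, as drawn: C2 carries a furan ring, bonded through a carbon that is not next to the furan oxygen; C7 carries a methoxy group and one hydrogen; C9 is a ketone carbon; C5 carries one hydrogen. The whole step as drawn is `CO[C@@H:7]1[CH:5]=[C:2](c2ccoc2)[C:9]1=O>>CO/[CH:7]=[CH:5]\[C:2](c1ccoc1)=[C:9]=O`. So the reactant is a cyclobutenone, one four-membered ring of carbon atoms with a ketone and one double bond in it. C9 has C2 on one side and C7 on the other, so the ketone carbon links the furan-bearing carbon to the methoxy-bearing carbon. The ring double bond is C2-C5, and C7 is the one saturated ring carbon, a stereocentre as drawn.

Now across the arrow: the ring is gone and the product is an open chain. C9-C7 breaks, and that is the one bond lost outright. C9 becomes the central carbon of a ketene, with its oxygen on one side and C2 on the other, so C9-C2 rises to a double bond. C2-C5 drops to a single bond. C5-C7 rises to a double bond. Read along the chain, that gives the methoxy oxygen on C7, then C5, then C2 with the furan ring, then C9 and its oxygen. The product is drawn with the methoxy oxygen and C2 cis across C5-C7, and C7 is a stereocentre no longer.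

No structure was relaxed in a solvent: each number there rests on single points at the gas-phase geometries and is set against the gas phase; energies are electronic, at B3LYP-D3(BJ)/def2-SVP, the barrier counted from the minimum at the reactant end of the path; 0.5 kcal/mol or less counts as about the same. For this ring opening the calculation finds a barrier of 32.4 kcal/mol in the gas phase. C7 keeps its methoxy oxygen on both sides of the arrow. The conductor-like model raises the barrier by 0.8 kcal/mol in acetonitrile and raises it by 0.4 kcal/mol in toluene: the second counts as about the same as in the gas phase. C2 keeps its furan ring in the same way. SMD raises the barrier by 1.3 kcal/mol in acetonitrile and raises it by 1.0 kcal/mol in toluene. C9 keeps its oxygen, drawn with a double bond on both sides. For toluene SMD leaves the barrier 0.6 kcal/mol above the conductor-like model's, the larger of the two gaps between the models. C5 keeps its one hydrogen. Charges are IAO charges. The labelled atoms are the ring carbons as drawn, with C9 the ketone carbon, C2 the carbon bearing the furan ring, C5 the carbon bearing one hydrogen and C7 the carbon bearing the methoxy group; C9-C7 breaks, C9-C2 and C5-C7 rise to double bonds, and C2-C5 drops to a single bond. Signs aside, the labelled atoms bear about as much charge at the transition state as at the reactant end of the path. Of every 100 steps computed alike whose labelled atoms bear about as much charge, signs aside, at the transition state, acetonitrile in the conductor-like model lowers the barrier in 51, leaves it about the same in 33 and raises it in 16: this step is one of the 16 with the higher barrier; in SMD acetonitrile raises this step's barrier.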